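Take a look at the drawing, class. Here is the isopropyl member, `CC(C)[C@H:7]([CH:5]=[CH2:3])[N+:4](C)(C)[O-:6]`: N4 carries two methyl groups, the negatively charged oxygen O6 and the carbon C7, and C7 carries the isopropyl group and the alkene carbon C5, with C3 as the methylene end. Its partner is `C[N+:4](C)([C@@H:7](c1ccccc1Cl)[CH:5]=[CH2:3])[O-:6]`, with a 2-chlorophenyl group on C7 in that place. What happens to them? Here is the step as drawn: `CC(C)[C@H:7]([CH:5]=[CH2:3])[N+:4](C)(C)[O-:6]>>CC(C)/[CH:7]=[CH:5]/[CH2:3][O:6][N:4](C)C`. C3-O6 forms and C7-N4 breaks, while C5-C7 rises to a double bond and C3-C5 drops to a single bond.

Where does the one change sit? On C7, an atom that loses a bond in this step.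

What would you expect from the structures alone? The forecaster reasoned that positive charge would build up on C7 in the transition state. It thought that an aryl ring would conjugate with the forming double bond and spread that charge. It expected the ortho chlorine to trim this benefit through inductive pull and a twist of the ring. It judged that an isopropyl group would give only weak donation. The forecaster concluded that the 2-chlorophenyl member would have the lower barrier, and it guessed a definite size for the gap.

Now to the energies: unless something else is named, an energy here is an electronic energy at ωB97M-V/def2-TZVP on geometries from B3LYP-D3(BJ)/def2-SVP in the gas phase and a barrier is counted from the reactant at its lowest located minimum. The blind forecast that the 2-chlorophenyl member would have the lower barrier holds: the barrier in electronic energy above the reactant at its lowest located minimum at ωB97M-V/def2-TZVP//B3LYP-D3(BJ)/def2-SVP in the gas phase for the isopropyl member, 20.1 kcal/mol, is higher than that for the 2-chlorophenyl member, 15.9 kcal/mol. The barrier in electronic energy above the reactant at its lowest located minimum at ωB97M-V/def2-TZVP//B3LYP-D3(BJ)/def2-SVP in the gas phase of the 2-chlorophenyl member lies 4.2 kcal/mol below that of the isopropyl member. On the size of that gap, the blind forecast of 3.0 kcal/mol for the gap by which the 2-chlorophenyl member would lie below the other, both barriers taken in electronic energy above the reactant at its lowest located minimum at ωB97M-V/def2-TZVP//B3LYP-D3(BJ)/def2-SVP in the gas phase, came out 1.2 kcal/mol too small, which counts as a hit.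

Now you open the two transition states and go through them bond by bond. Bond orders are Wiberg bond orders in the IAO basis, at B3LYP-D3(BJ)/def2-SVP. The group stands on C7. The bond to ask about next is C7-N4. How long is it? C7-N4 at the transition state of the 2-chlorophenyl member, 1.99 Å, is shorter than that bond at the transition state of the isopropyl member, 2.09 Å. Then turn to C3-O6. How long is that one? C3-O6 at the transition state of the 2-chlorophenyl member, 2.67 Å, is longer than that bond at the transition state of the isopropyl member, 2.37 Å.

How far have the two bonds come? The mean share of their change in bond order that the two forming and breaking bonds have made at the transition state of the 2-chlorophenyl member, 24%, is smaller than that at the transition state of the isopropyl member, 37%. The transition state is early in both members. Which bond is further along in each case? C7-N4 is further along than C3-O6 at the transition state of the isopropyl member, and at the transition state of the 2-chlorophenyl member, C7-N4 is further along than C3-O6. How evenly do they change? The synchronicity at the transition state of the 2-chlorophenyl member, 0.35, is smaller than that at the transition state of the isopropyl member, 0.58.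

Where does the step end? The reaction energy in electronic energy between the reactant and the product, each at its lowest located minimum at ωB97M-V/def2-TZVP//B3LYP-D3(BJ)/def2-SVP in the gas phase for the 2-chlorophenyl member, -13.3 kcal/mol, is higher than that for the isopropyl member, -14.5 kcal/mol. Now a second pair of barriers: the barrier in electronic energy above the reactant at its lowest located minimum at B3LYP-D3(BJ)/def2-SVP in the gas phase for the isopropyl member, 10.8 kcal/mol, is higher than that for the 2-chlorophenyl member, 7.0 kcal/mol.

Does the C3-O6 distance at the transition state go along with the barrier here?

In this pair the lower barrier in electronic energy above the reactant at its lowest located minimum at ωB97M-V/def2-TZVP//B3LYP-D3(BJ)/def2-SVP in the gas phase goes with the longer C3-O6 distance at the transition state.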